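`C[C:7]#[CH:6].COC(=O)c1ccc([S:9][OH:5])cc1>>COC(=O)c1ccc([S@@:9]([C:7](C)=[CH2:6])=[O:5])cc1`

`C[C:7]#[CH:6].COc1ccc([S:9][OH:5])cc1>>COc1ccc([S@@:9]([C:7](C)=[CH2:6])=[O:5])cc1`

One class holds both reactions shown: taken from left to right as drawn, either one is a syn addition of a sulfenic acid to an alkyne over five centres, giving the vinyl sulfoxide.

The single change between the two structures is the group on S9: a 4-(methoxycarbonyl)phenyl group in the 4-(methoxycarbonyl)phenyl member, a 4-methoxyphenyl group in the 4-methoxyphenyl member. The left-hand side of each reaction holds two separate molecules, propyne and the sulfenic acid, in which S9 carries the aryl group and O5, and O5 carries H5. The triple bond of propyne joins its terminal carbon C6 to C7, which bears the methyl group. The right-hand side of each reaction holds one molecule, the vinyl sulfoxide. For both members the bond changes are these: C6-H5 forms, C7-S9 forms, and O5-H5 breaks. C6-C7, triple on the left-hand side, is a double bond on the right-hand side, and the sulfur-oxygen bond, single on the left-hand side, is drawn double on the right-hand side. C6 is a methylene end in the product, and S9 is a stereocentre as drawn, bonded to the aryl group, to O5 and to C7. The changed group is bonded directly to S9 on each side, an atom whose bonds change. Within that group, the part that differs between the members is the ring substituent: the methoxycarbonyl group in one, the methoxy group in the other. On both sides it stands on the ring carbon opposite the carbon bonded to S9, further off from the atoms whose bonds change.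

A difference of 1.0 kcal/mol or less is too close to call; above that, the lower reaction energy is the more negative or less positive one; at neither level is a structure relaxed again: reactants and products stand as optimised at B3LYP-D3(BJ)/def2-SVP; for both members the reaction energy is taken between the separate, relaxed molecules of the two sides, right-hand side less left-hand side; what is compared throughout is the electronic reaction energy in the gas phase.

At B3LYP/def2-SVP the 4-(methoxycarbonyl)phenyl member shows a reaction energy of -16.1 kcal/mol, the 4-methoxyphenyl member one of -18.3 kcal/mol; the two differ by 2.2 kcal/mol, with the 4-methoxyphenyl member the lower.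

At B3LYP-D3(BJ)/def2-SVP, -23.7 kcal/mol is computed as the reaction energy of the 4-(methoxycarbonyl)phenyl member, -25.8 kcal/mol as that of the 4-methoxyphenyl member: a difference of 2.1 kcal/mol, and the 4-methoxyphenyl member lies lower.

Subtracting the 4-(methoxycarbonyl)phenyl member's reaction energy from the 4-methoxyphenyl member's gives the energy of a formal exchange: the 4-methoxyphenyl member's reaction forwards, the 4-(methoxycarbonyl)phenyl member's backwards.

The 4-(methoxycarbonyl)phenyl member's reaction energy shifts by -7.6 kcal/mol between B3LYP/def2-SVP and B3LYP-D3(BJ)/def2-SVP; the 4-methoxyphenyl member's shifts by -7.5 kcal/mol: the difference goes from -2.2 kcal/mol to -2.1 kcal/mol, a change of 0.1 kcal/mol.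

From 172 reactions of this class 217 pairs were formed and counted: one reaction energy shifts by 6.9 kcal/mol and a pair's difference by 0.4 kcal/mol (median sizes); in eight pairs out of ten the difference changes by 0.9 kcal/mol at most; for the 141 pairs that can be ranked at B3LYP/def2-SVP, the ranking at B3LYP-D3(BJ)/def2-SVP is the same in 129, reversed in none and too close to call in 12; this pair is part of that count.

Looking ahead to the next pair of this class, the difference at B3LYP/def2-SVP is kept as the estimate at B3LYP-D3(BJ)/def2-SVP, with 0.9 kcal/mol either way covering eight cases out of ten; the lower member stays the lower in 129 of 141 pairs that can be ranked; for a single reaction energy the median shift is 6.9 kcal/mol, two times the difference's 0.4 kcal/mol or more; the 0.9 kcal/mol reflects how the differences scatter, not how accurate either level is.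

This pair: a change of 0.1 kcal/mol in the difference, within the 0.9 kcal/mol that covers eight pairs in ten; the 4-methoxyphenyl member stays the lower member, at B3LYP/def2-SVP and at B3LYP-D3(BJ)/def2-SVP.

How often such an estimate holds was counted on some computed cases of the class; for further cases it may hold less often.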